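`N#C[C:2]1=[CH:1][CH2:5][S:7][CH:8]=[CH:4]1`

The cyano group sits on C2, a ring carbon joined by a double bond to C1 and by a single bond to C4. C1 is bonded to the saturated carbon C5, and C5 carries the sulfur S7. S7 is also joined to C8, and C8 is double-bonded to C4, which closes a six-membered ring. The step as drawn is `N#C[C:2]1=[CH:1][CH2:5][S:7][CH:8]=[CH:4]1>>N#C/[C:2]([CH:1]=[CH2:5])=[CH:4]/[CH:8]=[S:7]`.

As drawn, from left to right, this step is a six-electron ring opening of a 2H-thiopyran, in which the bond from sulfur to the saturated ring carbon breaks, to an open-chain thiocarbonyl compound with a cis middle double bond.

Which bonds change? S7-C5 breaks. C5-C1 rises to a double bond. C2-C4 rises to a double bond. S7-C8 rises to a double bond. C1-C2 drops to a single bond. C4-C8 drops to a single bond.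

What should this cost? The forecaster reasoned that the carbon-sulfur sigma bond was comparatively weak. It expected that bond to break in a concerted pericyclic way. The forecaster argued that pi bonding to sulfur was poor, given the mismatch in orbital size between carbon and sulfur. It judged the swap of a carbon-sulfur sigma bond for a carbon-sulfur pi bond to be a net loss. The opening would then be clearly uphill in electronic energy. That climb was expected to push the saddle point slightly higher. The cyano group should have a small effect on the barrier, since C2 was no terminus of the breaking bond.

How high is the barrier? Unless something else is named, barriers are counted from the reactant at its lowest located minimum and given in electronic energy, in the gas phase, at ωB97M-V/def2-TZVP//B3LYP-D3(BJ)/def2-SVP. The calculation gives a 33.3 kcal/mol barrier at ωB97M-V/def2-TZVP//B3LYP-D3(BJ)/def2-SVP in the gas phase, in electronic energy, above the reactant at its lowest located minimum. The blind forecast of 31.0 kcal/mol for the barrier in electronic energy above the reactant at its lowest located minimum at ωB97M-V/def2-TZVP//B3LYP-D3(BJ)/def2-SVP in the gas phase lies 2.3 kcal/mol under the calculated value.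

What does the kind of energy do to that figure? With zero-point energy included, the saddle point stands at a 31.9 kcal/mol barrier at ωB97M-V/def2-TZVP//B3LYP-D3(BJ)/def2-SVP in the gas phase, in electronic energy with zero-point energy, above the reactant at its lowest located minimum. Enthalpy brings a 32.0 kcal/mol barrier at ωB97M-V/def2-TZVP//B3LYP-D3(BJ)/def2-SVP in the gas phase, in enthalpy, above the reactant at its lowest located minimum. The harmonic treatment of free energy brings a 31.8 kcal/mol barrier at ωB97M-V/def2-TZVP//B3LYP-D3(BJ)/def2-SVP in the gas phase, in free energy (harmonic, 1 atm), above the reactant at its lowest located minimum.

The treatment of low modes after Grimme gives each vibration an entropy between that of a harmonic oscillator and that of a free rotor, closer to the rotor the softer the vibration, while zero-point energy and enthalpy stay harmonic. Applied here, it yields a 31.8 kcal/mol barrier at ωB97M-V/def2-TZVP//B3LYP-D3(BJ)/def2-SVP in the gas phase, in free energy (low modes after Grimme, 1 atm), above the reactant at its lowest located minimum. The molar standard state then yields a 31.8 kcal/mol barrier at ωB97M-V/def2-TZVP//B3LYP-D3(BJ)/def2-SVP in the gas phase, in free energy (low modes after Grimme, 1 M), above the reactant at its lowest located minimum.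

What happens when the geometries stay and the method changes? The barrier in electronic energy above the reactant at its lowest located minimum in the gas phase, always with the saddle point and the minima on both sides as optimised at B3LYP-D3(BJ)/def2-SVP, comes to 25.3 kcal/mol at B3LYP-D3(BJ)/def2-SVP, 25.0 kcal/mol at B3LYP-D3(BJ)/6-31G(d), 31.3 kcal/mol at PBE0-D3(BJ)/def2-TZVP and 33.3 kcal/mol at ωB97M-V/def2-TZVP. Set against B3LYP-D3(BJ)/def2-SVP, PBE0-D3(BJ)/def2-TZVP//B3LYP-D3(BJ)/def2-SVP raises the barrier, counted from the reactant at its lowest located minimum, by 6.0 kcal/mol; both barriers are in electronic energy in the gas phase. Set against B3LYP-D3(BJ)/def2-SVP, B3LYP-D3(BJ)/6-31G(d)//B3LYP-D3(BJ)/def2-SVP moves the barrier, counted from the reactant at its lowest located minimum, by 0.3 kcal/mol: the two values count as about the same; both barriers are in electronic energy in the gas phase.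

And a continuum solvent, with two models for each of two solvents? For the first solvent, at B3LYP-D3(BJ)/def2-SVP, in electronic energy, a conductor-like polarizable continuum model of acetonitrile in place of the gas phase moves the barrier, counted from the reactant at its lowest located minimum, by 0.9 kcal/mol: the two values count as about the same, and at B3LYP-D3(BJ)/def2-SVP, in electronic energy, the SMD (solvation model based on density) continuum model of acetonitrile in place of the gas phase moves the barrier, counted from the reactant at its lowest located minimum, by 1.0 kcal/mol: the two values count as about the same. For the second, at B3LYP-D3(BJ)/def2-SVP, in electronic energy, a conductor-like polarizable continuum model of toluene in place of the gas phase moves the barrier, counted from the reactant at its lowest located minimum, by 0.5 kcal/mol: the two values count as about the same, and at B3LYP-D3(BJ)/def2-SVP, in electronic energy, the SMD (solvation model based on density) continuum model of toluene in place of the gas phase moves the barrier, counted from the reactant at its lowest located minimum, by 0.5 kcal/mol: the two values count as about the same.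

Where does the step lead? The path ends at a reaction energy of 29.1 kcal/mol at ωB97M-V/def2-TZVP//B3LYP-D3(BJ)/def2-SVP in the gas phase, in electronic energy, between the minima at the two ends of the path. The geometry's own method gives a reaction energy of 23.1 kcal/mol at B3LYP-D3(BJ)/def2-SVP in the gas phase, in electronic energy, between the minima at the two ends of the path. The step carries a reaction energy of 20.7 kcal/mol at ωB97M-V/def2-TZVP//B3LYP-D3(BJ)/def2-SVP in the gas phase, in electronic energy, between the reactant and the product, each at its lowest located minimum. The blind forecast of 13.0 kcal/mol for the reaction energy in electronic energy between the reactant and the product, each at its lowest located minimum at ωB97M-V/def2-TZVP//B3LYP-D3(BJ)/def2-SVP in the gas phase lies 7.7 kcal/mol under the calculated value.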